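`[Pd+:2](<-[OH:3][B-:1]1([c:6]2ccc(F)cc2)OCCO1)(<-[P:5](C(C)(C)C)(C(C)(C)C)C)[c:4]1n(c2c(cc(c(c2)C)OC)c1/C=C1\c2ccccc2N(C1=O)C)C>>[Pd:2]([c:6]1ccc(F)cc1)(<-[P:5](C(C)(C)C)(C)C(C)(C)C)([c:4]1n(c2c(cc(OC)c(C)c2)c1/C=C1/C(=O)N(C)c2c1cccc2)C)<-[OH:3][B:1]1OCCO1`

I start at the far end of the drawing, with the oxindole ring, whose nitrogen carries a methyl group and whose ring carbon next to the carbonyl sends a carbon-carbon double bond out to an indole. That indole has a methyl group on its nitrogen, and a methoxy group and a methyl group sit side by side on its benzo ring. Its carbon C4 is the atom bonded to Pd2, and the drawing puts a plus charge on the metal. Pd2 also holds P5 and the hydroxyl oxygen O3. P5 belongs to di-tert-butylmethylphosphine. O3 leads on to B1, which carries a minus charge, the ring closed by the two glycol oxygens, and a fluorophenyl group attached through C6.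

The source of the energies and geometries is OrbMol v2 (a neural network potential).

Which group moves, and what happens to it? What happens here is an aryl transfer from boron to palladium (a transmetalation). Pd2-C6 forms and C6-B1 breaks.

Where does C6 sit before the step begins? The drawing leaves it out, but C6 bridges B1 and Pd2 from the start.

How are the groups arranged round the metal? At the transition state C6 stands opposite P5, and O3 opposite C4.

Now for the two bonds that do the work. Pd2-C6 measures 2.13 Å at the transition state, against 2.31 Å in the form it leaves and 2.03 Å in the form it reaches. C6-B1 is 1.64 Å in the form it leaves and 1.98 Å in the transition state. Next, the atoms around boron. The total of the angles between the oxygens at B1 is 325° in the form it leaves, 341° at the transition state and 360° in the form it reaches.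

The potential approximates ωB97M-V/def2-TZVPD.

The indole and the oxygen link come last among the distances. In the form it leaves Pd2-C4 is 1.96 Å, at the transition state 1.97 Å, in the form it reaches 1.97 Å. Pd2-O3 is 2.12 Å in the form it leaves and 2.16 Å in the transition state. The angle C4-Pd2-O3 is 169° in the form it leaves, 167° at the saddle and 169° in the form it reaches.

Gas-phase electronic energy is meant, counted from the starting form.

The path runs through a saddle point 9.2 kcal/mol above the start.

One starting conformer underlies the barrier.

The step ends 3.5 kcal/mol below its start. Starting from the far end, the step faces a return barrier of 12.7 kcal/mol.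

No further arrangement of the groups round palladium was computed.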